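`CC(C)[N:9]=[N+:6]=[N-:4].C[C:2]#[CH:7]>>CC(C)[n:9]1[n:6][n:4][cH:7][c:2]1C`

`Fc1ccc([N:9]=[N+:6]=[N-:4])cc1.C[C:2]#[CH:7]>>C[c:2]1[n:9](-c2ccc(F)cc2)[n:6][n:4][cH:7]1`

One class holds both reactions shown: taken from left to right as drawn, either one is a 1,3-dipolar cycloaddition of an azide to an alkyne.

One thing separates the two drawings: the isopropyl member has an isopropyl group on N9, and the 4-fluorophenyl member has a 4-fluorophenyl group there. On the left-hand side of each reaction I see two separate molecules. One is the azide, the chain N9, N6, N4, with a positive charge drawn on N6 and a negative charge on N4. The other is the alkyne, whose triple bond runs from C2, which carries the methyl group, to C7, the end carbon with its hydrogen. On the right-hand side stands one molecule, with a ring of five atoms: N9, N6, N4, C7 and C2. That ring has two bonds that the left-hand side lacks, N9-C2 and N4-C7, and the drawn charges on N6 and N4 are gone. The triple bond C2-C7 is gone too, as are the double bonds N9-N6 and N6-N4; each of these atom pairs stays joined by a ring bond. The changed group sits directly on N9, an atom with a new bond, on both sides. On the right-hand side it stands next to C2. In the 4-fluorophenyl member the fluorine stands on the benzene ring carbon opposite the one bonded to N9.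

A reaction energy is, for both members, the difference between the separate, relaxed molecules of the two sides, left-hand side subtracted from right-hand side; at neither level is a structure relaxed again: reactants and products stand as optimised at B3LYP-D3(BJ)/def2-SVP; which member has the lower, that is the more negative, reaction energy is said only for differences above 1.0 kcal/mol; only the level changes; the reaction energies stay electronic and in the gas phase.

The reaction energies at B3LYP/def2-SVP are -67.9 kcal/mol (the isopropyl member) and -63.4 kcal/mol (the 4-fluorophenyl member): a difference of 4.5 kcal/mol, and the isopropyl member lies lower.

Taken at B3LYP-D3(BJ)/def2-SVP, the reaction energy is -73.9 kcal/mol in the isopropyl member's case and -69.7 kcal/mol in the 4-fluorophenyl member's, so that the isopropyl member lies 4.2 kcal/mol lower.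

The difference, the 4-fluorophenyl member's reaction energy less the isopropyl member's, is what a formal exchange would cost or give: the 4-fluorophenyl member's reaction forwards together with the isopropyl member's backwards.

On going from B3LYP/def2-SVP to B3LYP-D3(BJ)/def2-SVP the reaction energy of the isopropyl member shifts by -6.0 kcal/mol, the one of the 4-fluorophenyl member by -6.3 kcal/mol: the difference goes from +4.5 kcal/mol to +4.2 kcal/mol, a change of 0.3 kcal/mol.

For 697 counted pairs from 504 reactions of the class, this change of level shifts a reaction energy by 6.4 kcal/mol and the difference within a pair by 0.5 kcal/mol, median sizes; in eight pairs out of ten the difference changes by at most 1.0 kcal/mol; a lower member is named at B3LYP/def2-SVP in 446 pairs; at B3LYP-D3(BJ)/def2-SVP that member stays lower in 388, gives way in 4, and the call is too close in 54; this pair is one of the pairs counted for the class.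

Looking ahead to the next pair of this class, take the difference at B3LYP-D3(BJ)/def2-SVP to be its value at B3LYP/def2-SVP: within 1.0 kcal/mol of that value eight times out of ten; the ranking is kept in 388 of 446 ranked pairs; one reaction energy alone shifts by 6.4 kcal/mol in the median, at least double the 0.5 kcal/mol of a difference; the counts compare one setting with the other and give no verdict on either level.

In this pair the difference changes by 0.3 kcal/mol, within the rule's 1.0 kcal/mol; the ranking is the same both times: the isopropyl member lies lower at B3LYP/def2-SVP and at B3LYP-D3(BJ)/def2-SVP.

How often such an estimate holds was counted on some computed cases of the class; for further cases it may hold less often.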